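Let us start with what stands on the board. The diene `O=[N+]([O-])/[CH:9]=[CH:1]/[CH:2]=[CH2:5]` carries a nitro group on C9, one end of its four-carbon chain; the other end, C5, is a plain methylene. The partner `N#C/[CH:4]=[CH:7]/C#N` has a cyano group on each of its two alkene carbons, C4 and C7, and the two cyano groups are drawn trans. The product is `N#C[C@@H:4]1[CH2:5][CH:2]=[CH:1][C@H:9]([N+](=O)[O-])[C@H:7]1C#N`, a ring of six carbons as drawn.

Which bonds have to change? C5-C4 forms and C9-C7 forms, which joins the methylene end to one cyano-bearing carbon and the nitro-bearing end to the other cyano-bearing carbon. C2-C1 rises to a double bond. C5-C2 drops to a single bond, C1-C9 drops to a single bond, and C4-C7 drops to a single bond. At the saddle point the reacting atoms form a ring of six atoms.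

So we have three substituents, all sitting directly on reacting carbons, and one reacting terminus with only hydrogens. What does it cost to bring these two molecules to that saddle point? What is given back on the way to the product? And how does the answer depend on the level we ask? Before any energy goes on the board we fix our convention: the level is B3LYP-D3(BJ)/def2-SVP in the gas phase and the energies are given in electronic energy, unless something else is named; a barrier is counted from the separated molecules.

The geometries of the saddle point and of the minima are optimised at that level, and every other level is a single point on them. For the geometry's own level we write down a barrier in electronic energy above the separated molecules at B3LYP-D3(BJ)/def2-SVP in the gas phase that comes to 14.0 kcal/mol. The product side enters as a reaction energy in electronic energy between the separate, relaxed molecules of the two sides at B3LYP-D3(BJ)/def2-SVP in the gas phase that comes to -40.5 kcal/mol.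

Now we go through the other levels by name, beginning with the two whose names are nearest to the geometry's own. As for the one without the correction term in its name, in electronic energy in the gas phase, the change from B3LYP-D3(BJ)/def2-SVP to B3LYP/6-31G(d)//B3LYP-D3(BJ)/def2-SVP raises the barrier, counted from the separated molecules, by 10.8 kcal/mol. That leaves us with a barrier in electronic energy above the separated molecules at B3LYP/6-31G(d)//B3LYP-D3(BJ)/def2-SVP in the gas phase that comes to 24.8 kcal/mol. Its reaction energy we note as a reaction energy in electronic energy between the separate, relaxed molecules of the two sides at B3LYP/6-31G(d)//B3LYP-D3(BJ)/def2-SVP in the gas phase that comes to -28.4 kcal/mol.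

Next we keep the name and change the basis set. There the calculation finds a barrier in electronic energy above the separated molecules at B3LYP-D3(BJ)/def2-TZVP//B3LYP-D3(BJ)/def2-SVP in the gas phase that comes to 17.8 kcal/mol. Beside it stands a reaction energy in electronic energy between the separate, relaxed molecules of the two sides at B3LYP-D3(BJ)/def2-TZVP//B3LYP-D3(BJ)/def2-SVP in the gas phase that comes to -32.4 kcal/mol.

With that same basis set, the next name on our board brings a barrier in electronic energy above the separated molecules at M06-2X/def2-TZVP//B3LYP-D3(BJ)/def2-SVP in the gas phase that comes to 19.3 kcal/mol. Against the geometry's own level, in electronic energy in the gas phase, the change from B3LYP-D3(BJ)/def2-SVP to M06-2X/def2-TZVP//B3LYP-D3(BJ)/def2-SVP raises the barrier, counted from the separated molecules, by 5.3 kcal/mol.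

Two levels remain, and they share the first part of their names. For one of them, in electronic energy in the gas phase, the change from B3LYP-D3(BJ)/def2-SVP to ωB97X-D/def2-SVP//B3LYP-D3(BJ)/def2-SVP raises the barrier, counted from the separated molecules, by 3.9 kcal/mol. For the other, in electronic energy in the gas phase, the change from B3LYP-D3(BJ)/def2-SVP to ωB97X-D/6-311+G(d,p)//B3LYP-D3(BJ)/def2-SVP raises the barrier, counted from the separated molecules, by 5.9 kcal/mol. Outside that comparison, ωB97M-V/def2-TZVP, which benchmarks usually find more accurate, gives this step a barrier of 20.0 kcal/mol and a reaction energy of -44.1 kcal/mol on the same geometries.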